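All the forecaster had to go on were two drawn molecules, the product, the bonds that change, and the note that the approach is exo with the aldehyde partner s-cis. It had no geometry, no energy and no bond order. To fix the names: partner A is `Cl[C:1]1=[CH:8]C[CH:5]=[CH:9]1`, which bears C1, C5, C8 and C9, and partner B is `[CH2:6]=[C:4](Cl)C=O`, which bears C4 and C6. Read as drawn, partner A is a five-membered ring with two double bonds and a chlorine on C1. Partner B is a short alkene whose C4 carries both a chlorine and the aldehyde group, while C6 is a plain methylene end. In the product C8-C4 forms and C5-C6 forms, C8-C1 and C9-C5 each drop to a single bond, C4-C6 drops to a single bond, and C1-C9 rises to a double bond. The reacting atoms make up a ring of six.

From these drawings the forecaster reasoned that the ring of partner A already fixes its two double bonds in the arrangement needed for addition, so that nothing would have to be paid for turning them into place. It thought the aldehyde group next to the alkene of partner B would make that alkene a ready taker of electrons, and it expected the chlorine on C4 to pull the same way. The chlorine on C1 was thought to take a little away from partner A as a giver of electrons. The forecaster judged that the exo approach would cost slightly above the best possible one. An easy barrier was therefore expected.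

On the two new bonds the forecaster argued that they should not come on evenly. It reasoned that the unsubstituted C6 would carry the bigger share of the empty orbital of partner B and would meet an open C5, so that C5-C6 should be the tighter contact. It thought C4 would be slowed by its two substituents and by the smaller orbital share, and it expected the chlorine-bearing neighbour of C8 to add to that, so that C8-C4 should still stand wide apart. The forecaster assumed a large release of energy and pictured both contacts as still long against their final values, and so it expected a saddle point on the reactant side of the path.

Now to the optimised saddle point, starting with the contact at the substituted carbon. There the calculation finds a C8-C4 distance of 2.70 Å at the transition state. The forecast of 2.50 Å for C8-C4 is 0.20 Å shorter than the calculated value. At the methylene end the same structure has a C5-C6 distance of 1.98 Å. For this second contact, the forecast of 2.15 Å for C5-C6 is 0.17 Å longer than the calculated value.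

How far has each bond come by then? A word on terms: by bond order is meant the Wiberg bond order in the IAO basis, by charge the IAO charge, at B3LYP-D3(BJ)/def2-SVP. By that count C8-C4 has made 18% of its change in bond order at the transition state, and C5-C6 has made 51% of its change in bond order. Averaged, the two forming bonds have made 35% of their change in bond order on average. On where the saddle point sits along the path, the blind forecast that the transition state would be early holds: the saddle point is early.

That leaves the height of the climb. As a convention, energies are given in electronic energy at ωB97M-V/def2-TZVP//B3LYP-D3(BJ)/def2-SVP in the gas phase, unless something else is named, and a barrier is counted from the separated molecules. The computed result is an 11.7 kcal/mol barrier in electronic energy above the separated molecules at ωB97M-V/def2-TZVP//B3LYP-D3(BJ)/def2-SVP in the gas phase. The blind forecast of 14.0 kcal/mol for the barrier in electronic energy above the separated molecules at ωB97M-V/def2-TZVP//B3LYP-D3(BJ)/def2-SVP in the gas phase lies 2.3 kcal/mol over the calculated value.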